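When people quote "the barrier" of this step, which number do they mean, and how many numbers are there?

Start with what the drawing shows: `C[N+:4]([C-:1](c1ccc(Br)cc1)[CH:3]=[CH2:8])=[CH2:7]>>C[N:4]1[C:1](c2ccc(Br)cc2)=[CH:3][CH2:8][CH2:7]1`. C1 carries the bromophenyl ring and the formal negative charge. One neighbour of C1 is N4, which bears a methyl group, the formal positive charge and a double bond to the methylene end C7. The other neighbour is C3, which bears one hydrogen and a double bond to the methylene end C8. Now compare the two sides. C7-C8 forms. C1-C3 rises to a double bond, N4-C7 drops to a single bond, and C3-C8 drops to a single bond. The product on the right holds a five-membered ring.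

The step drawn here, read from left to right, is a 1,5-electrocyclisation of a C-vinyl azomethine ylide.

So what is open? How high does the saddle point stand? What becomes of that height as we change the kind of energy? And from which point do we count?

We need a convention for a height, and here it is: barriers are counted from the reactant at its lowest located minimum; unless something else is named they are given in electronic energy, in the gas phase, at ωB97M-V/def2-TZVP//B3LYP-D3(BJ)/def2-SVP. In those terms the calculation gives a 9.1 kcal/mol barrier in electronic energy above the reactant at its lowest located minimum at ωB97M-V/def2-TZVP//B3LYP-D3(BJ)/def2-SVP in the gas phase.

Now walk through the kinds of energy, one at a time. The vibrational ground state enters next, and the step has an 8.8 kcal/mol barrier in electronic energy with zero-point energy above the reactant at its lowest located minimum at ωB97M-V/def2-TZVP//B3LYP-D3(BJ)/def2-SVP in the gas phase.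

The enthalpy of activation is the difference in enthalpy between the transition state and the starting minimum, the heat taken up on reaching the saddle point at constant pressure.

For this step the thermal corrections bring us to an 8.4 kcal/mol barrier in enthalpy above the reactant at its lowest located minimum at ωB97M-V/def2-TZVP//B3LYP-D3(BJ)/def2-SVP in the gas phase. Free energy is the next stop, with an 8.8 kcal/mol barrier in free energy (harmonic, 1 atm) above the reactant at its lowest located minimum at ωB97M-V/def2-TZVP//B3LYP-D3(BJ)/def2-SVP in the gas phase. The treatment of the low modes comes after that, and the calculation arrives at a 9.1 kcal/mol barrier in free energy (low modes after Grimme, 1 atm) above the reactant at its lowest located minimum at ωB97M-V/def2-TZVP//B3LYP-D3(BJ)/def2-SVP in the gas phase.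

The standard state is the last switch. For the harmonic treatment, the step shows an 8.8 kcal/mol barrier in free energy (harmonic, 1 M) above the reactant at its lowest located minimum at ωB97M-V/def2-TZVP//B3LYP-D3(BJ)/def2-SVP in the gas phase. For the Grimme treatment, it shows a 9.1 kcal/mol barrier in free energy (low modes after Grimme, 1 M) above the reactant at its lowest located minimum at ωB97M-V/def2-TZVP//B3LYP-D3(BJ)/def2-SVP in the gas phase.

That leaves the starting point. There is one molecule here, with no partner to separate from, yet the path has a minimum of its own at its reactant end. Here the step has a 7.1 kcal/mol barrier in electronic energy above the minimum at the reactant end of the path at ωB97M-V/def2-TZVP//B3LYP-D3(BJ)/def2-SVP in the gas phase.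

And where does the step lead? The step has a reaction energy in electronic energy between the minima at the two ends of the path at ωB97M-V/def2-TZVP//B3LYP-D3(BJ)/def2-SVP in the gas phase that comes to -48.4 kcal/mol. The path shows a reaction energy in electronic energy between the minima at the two ends of the path at B3LYP-D3(BJ)/def2-SVP in the gas phase that comes to -40.9 kcal/mol.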